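Which groups sit on the reacting atoms? In the reaction as drawn, `C[S@+:3]([CH2:8][C:9](c1ccco1)=[CH2:5])[CH2-:6]>>C[S:3][CH2:6][CH2:5][C:9](c1ccco1)=[CH2:8]`, sulfur S3 carries a formal positive charge and bears three carbon groups: a methyl group, the methylene C8, and C6, a methylene with a formal negative charge. C8 is bonded to C9. C9 bears a furan ring, attached through the ring carbon next to the oxygen, and is double-bonded to the terminal methylene C5.

The step drawn here, read from left to right, is a [2,3]-sigmatropic rearrangement of an allylic sulfonium or ammonium ylide.

Which bonds change? C5-C6 forms, joining the negatively charged carbon of the reactant to the terminal carbon of its alkene. C8-S3 breaks. C9-C8 rises to a double bond, and C5-C9 drops to a single bond. At the saddle point the reacting atoms S3, C8, C9, C5 and C6 form a ring of five atoms.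

What is new in the product? In `C[S:3][CH2:6][CH2:5][C:9](c1ccco1)=[CH2:8]` the formal charges are gone: S3 is a neutral sulfide sulfur, C5 and C6 are linked methylene groups, and C8 is now the terminal methylene of the alkene at C9.

In the steps of this class one molecule passes through the saddle point; either barrier is a height above the reactant at its lowest located minimum; energies, harmonic frequencies and geometries are from B3LYP-D3(BJ)/def2-SVP, gas phase. The energy that vibrations keep at absolute zero, the zero-point energy, differs between starting point and saddle point: that difference is added to the electronic barrier. This step's barrier: 3.8 kcal/mol in electronic energy, 3.1 kcal/mol with zero-point energy; the correction is -0.7 kcal/mol. In the 67 steps counted for this class the median correction is -0.9 kcal/mol, four in five from -1.5 kcal/mol to -0.6 kcal/mol; this step's correction lies inside that range. The class's lesson for a further step: electronic barrier less 0.9 kcal/mol for the barrier with zero-point energy; a margin of 0.6 kcal/mol covered at least four in five counted steps. For this step the median correction gives 2.9 kcal/mol, the computed barrier 3.1 kcal/mol: a gap of 0.2 kcal/mol, inside the margin.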